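`N[CH:2]=[O:8].[H]/N=[CH:1]/[NH:5]N`

Four atoms, C1, N5, C2 and O8, form the ring of reacting atoms at the saddle point of `N[CH:2]=[O:8].[H]/N=[CH:1]/[NH:5]N>>[H]/N=[CH:1]/[O:8][CH:2](N)[NH:5]N`. In the formamide `N[CH:2]=[O:8]`, C2 carries an amino group and is joined to O8 by a double bond. In the partner `[H]/N=[CH:1]/[NH:5]N`, C1 is the carbon of the imine group and holds N5, which in turn bears a terminal amino group. The product `[H]/N=[CH:1]/[O:8][CH:2](N)[NH:5]N` shows what has to happen. N5-C2 forms and C1-O8 forms, while N5-C1 breaks. C2-O8 drops to a single bond. The hydrazine nitrogen thus passes from the imine carbon to the former carbonyl carbon, and the oxygen takes its place on C1, so that O8 bridges the two carbons in the product. Two bonds form and one breaks within this ring of four atoms, all in the same step.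

How high does such an exchange stand above the two free molecules? As for the convention, energies are given in electronic energy at B3LYP-D3(BJ)/def2-SVP in the gas phase, unless something else is named, and a barrier is counted from the separated molecules. The saddle point and the minima on both sides were optimised at B3LYP-D3(BJ)/def2-SVP, and every other level enters as a single point on those geometries. For the geometry's own level the calculation finds a barrier in electronic energy above the separated molecules at B3LYP-D3(BJ)/def2-SVP in the gas phase that comes to 51.4 kcal/mol.

What do the other two levels make of the same saddle point? Next in line comes a barrier in electronic energy above the separated molecules at M06-2X/def2-TZVP//B3LYP-D3(BJ)/def2-SVP in the gas phase that comes to 50.7 kcal/mol. Set against B3LYP-D3(BJ)/def2-SVP, M06-2X/def2-TZVP//B3LYP-D3(BJ)/def2-SVP moves the barrier, counted from the separated molecules, by 0.8 kcal/mol, which counts as about the same, both in electronic energy in the gas phase. The third level yields a barrier in electronic energy above the separated molecules at ωB97M-V/def2-TZVP//B3LYP-D3(BJ)/def2-SVP in the gas phase that comes to 50.3 kcal/mol. Set against B3LYP-D3(BJ)/def2-SVP, ωB97M-V/def2-TZVP//B3LYP-D3(BJ)/def2-SVP lowers the barrier, counted from the separated molecules, by 1.2 kcal/mol, both in electronic energy in the gas phase.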